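Which bonds change in the step `COc1ccc(/[CH:5]=[CH:9]/[CH2:2][O:7][C:6]#[N:4])cc1>>COc1ccc([C@H:5]([CH:9]=[CH2:2])[N:4]=[C:6]=[O:7])cc1`, and what barrier does the calculation give for it? The reactant `COc1ccc(/[CH:5]=[CH:9]/[CH2:2][O:7][C:6]#[N:4])cc1` has a six-membered benzene ring on C5, and that ring carries a methoxy group at the position opposite C5. C5 also bears one hydrogen and is joined to C9 by a double bond, drawn trans. C9 bears one hydrogen and is joined to C2, a methylene carbon. C2 bears O7, and O7 is joined to C6, whose triple bond to N4 is the end of the chain. The product is `[CH2:2]=[CH:9][C@H:5]([N:4]=[C:6]=[O:7])c1ccc(OC)cc1`. The step drawn here, read from left to right, is a [3,3]-sigmatropic rearrangement of an allylic cyanate or thiocyanate to an isocyanate or isothiocyanate. C5 and N4 are the two ends of a chain of six atoms: C5, C9, C2, O7, C6 and N4. N4-C5 forms, a new bond between those two ends. O7-C2 breaks, which parts the oxygen from the methylene carbon. In the oxygen part of the chain, C6-O7 rises to a double bond and N4-C6 drops to a double bond. In the carbon part, C2-C9 rises to a double bond and C9-C5 drops to a single bond. At the saddle point the reacting atoms form a ring of six atoms. The benzene ring and its methoxy group stay as drawn on both sides of the arrow. New in the product are an isocyanate group and a terminal vinyl group, both on C5, and C5 is now a stereocentre, drawn with one configuration, bearing the benzene ring, one hydrogen, N4 and C9. Barriers from the reactant at its lowest located minimum, in electronic energy, in the gas phase, on geometries optimised at B3LYP-D3(BJ)/def2-SVP. From B3LYP-D3(BJ)/def2-SVP to B3LYP-D3(BJ)/def2-TZVP this step's barrier goes from 11.8 kcal/mol to 9.0 kcal/mol: by -2.8 kcal/mol. The class's own record, 165 steps computed alike: a median move of -2.1 kcal/mol, eight of ten from -2.6 kcal/mol to -0.8 kcal/mol: this step lies under the lower end of that span. The barrier at B3LYP-D3(BJ)/def2-SVP with the class's median added came within 1.3 kcal/mol of the barrier at B3LYP-D3(BJ)/def2-TZVP in eight of ten or more of these steps: allow for as much on a next step of the class. This step's own sum, 9.7 kcal/mol, misses its barrier at B3LYP-D3(BJ)/def2-TZVP by 0.7 kcal/mol: within the allowance.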